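Two bonds have to be made in `[F:6][C:4][F:9].CC(=O)C(C)(C)[C:8]#[CH:5]>>CC(=O)C(C)(C)[C:8]1=[CH:5][C@@:4]1([F:6])[F:9]`: C4-C5 and C4-C8. As drawn, from left to right, this step is an addition of a singlet carbene to an alkyne (a cyclopropene forms). The carbene is `[F:6][C:4][F:9]`, in which C4 is bonded to F6 and F9 and to nothing else, and it carries no formal charge as drawn. The alkyne `[CH:5]#[C:8]C(C)(C)C(C)=O` is terminal: C5 is the end carbon and bears one hydrogen, while C8 bears a quaternary carbon. That quaternary carbon holds two methyl groups and an acetyl group, whose carbonyl carbon stands two bonds away from C8. C4 has to be joined to both ends of the triple bond, and those two ends carry different substituents. C5-C8 is drawn as a triple bond in the alkyne and as a double bond in the product. What is new in `CC(=O)C(C)(C)[C:8]1=[CH:5][C:4]1([F:6])[F:9]` is a three-membered ring of C4, C5 and C8, in which C4 bears F6 and F9 beside its two ring bonds, C5 bears its hydrogen and C8 bears the quaternary carbon. C4 goes from two neighbours to four, and C5 and C8 each go from two neighbours to three. B3LYP-D3(BJ)/def2-SVP for energies, geometries and harmonic frequencies alike, ideal gases at 298.15 K and 1 atm each; in this class two molecules meet at the saddle point, and barriers count from the separated molecules. To the electronic barrier are added the changes in zero-point energy and thermal enthalpy and the entropy term, which is minus the temperature times the change in entropy. A correction of +12.6 kcal/mol leads from this step's barrier of 3.7 kcal/mol in electronic energy to 16.3 kcal/mol in free energy. Taken alone the entropy term amounts to +12.3 kcal/mol; joining two freely moving molecules into one unit at the saddle point trades translation and rotation for vibration. Four in five of 94 counted steps of the class show a correction from +10.5 kcal/mol to +12.6 kcal/mol, median +11.8 kcal/mol; this step's correction lies at the upper end of that range. An estimate for a further step of the class: its electronic barrier and 11.8 kcal/mol on top, give or take 1.3 kcal/mol; at least four counted steps in five bear that out. Applied here the rule yields 15.5 kcal/mol, the calculation 16.3 kcal/mol; that leaves 0.8 kcal/mol, which is inside the margin. B3LYP-D3(BJ)/def2-SVP puts this step's electronic barrier too low: on the same geometries ωB97M-V/def2-TZVP gives 11.3 kcal/mol.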